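`C[C:5](C)([S@@+:3]([CH2-:1])[c:4]1ccccc1Cl)[CH3:7]`

What does making H7-C1 and breaking H7-C7 and C5-S3 do to the molecule in `C[C:5](C)([S@@+:3]([CH2-:1])[c:4]1ccccc1Cl)[CH3:7]>>Clc1cccc[c:4]1[S:3][CH3:1].C[C:5](C)=[CH2:7]`?

As drawn, from left to right, this step is an alpha',beta elimination of a free sulfonium ylide over five centres, the ylide carbon taking the beta hydrogen, giving an alkene and a sulfide.

The reactant, with its labels, is `C[C:5](C)([S@@+:3]([CH2-:1])[c:4]1ccccc1Cl)[CH3:7]`. Its centre is S3, which carries a formal positive charge, is bonded to the three carbons C1, C4 and C5, and is drawn with a defined configuration. C1 is a methylene carbon with two hydrogens and a formal negative charge. C4 belongs to a benzene ring, and the ring carbon next to C4 bears a chlorine atom. C5 is the quaternary carbon of a tert-butyl group: beyond S3 it bears two methyl groups and C7. C7 is a methyl carbon of the same group, and H7 is one of its three hydrogens.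

Across the step, H7-C1 forms, H7-C7 breaks, C5-S3 breaks, and C7-C5 rises to a double bond. In the sulfide `[CH3:1][S:3][c:4]1ccccc1Cl`, C1 is a methyl carbon bearing the former H7, and S3, now neutral, bears C1 and C4 alone. In the alkene `[CH2:7]=[C:5](C)C`, C5 keeps its two methyl groups and bears a new double bond to C7, a methylene end.

Both barriers start from the reactant at its lowest located minimum; B3LYP-D3(BJ)/def2-SVP is the level of geometries, harmonic frequencies and energies alike; the gas is ideal, 1 atm, 298.15 K; in this class one molecule passes through the saddle point. A Gibbs free energy of activation adds to the electronic barrier the changes in zero-point energy, thermal enthalpy and, times minus the temperature, entropy. A barrier of 6.4 kcal/mol in free energy stands beside this step's electronic barrier of 8.5 kcal/mol: the correction is -2.1 kcal/mol. -1.9 kcal/mol is the median correction over 62 of the class's steps, and -2.4 kcal/mol to -1.3 kcal/mol holds four in five of them; the step told here lies inside that range. With only the electronic barrier of a further step in hand: take off 1.9 kcal/mol, keep 0.6 kcal/mol as margin; at least four of five counted steps lay inside. Tried on this step: 8.5 kcal/mol with 1.9 kcal/mol taken off comes to 6.6 kcal/mol; the calculation gives 6.4 kcal/mol: 0.2 kcal/mol off, inside the margin. This step's electronic barrier is better taken from ωB97M-V/def2-TZVP, which on the same geometries gives 19.2 kcal/mol.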